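`Fc1cc(F)cc([C:5]([CH:9]=[C:2]=[O:8])=[O:6])c1.CO[C:4]#[CH:7]`

The ketene carbon C2 carries O8 and is joined through C9, which bears one hydrogen, to the ketone carbon C5. C5 holds the carbonyl oxygen O6 and a phenyl ring with fluorine at both meta positions. On the alkyne, C4 carries a methoxy group and C7 carries one hydrogen: `Fc1cc(F)cc([C:5]([CH:9]=[C:2]=[O:8])=[O:6])c1.CO[C:4]#[CH:7]>>CO[c:4]1[o:6][c:5](-c2cc(F)cc(F)c2)[cH:9][c:2](=[O:8])[cH:7]1`.

The step drawn here, read from left to right, is a [4+2] cycloaddition of an alpha-oxoketene with an alkyne to a 4H-pyran-4-one.

The ketene `[O:8]=[C:2]=[CH:9][C:5](=[O:6])c1cc(F)cc(F)c1` brings a chain of four atoms to the new ring: O6, C5, C9 and C2. The alkyne `[CH:7]#[C:4]OC` brings its two carbons, C4 and C7. The ends of the chain are the ketone oxygen O6 and the central ketene carbon C2, which as drawn has double bonds to both O8 and C9. The two ends of the alkyne differ as drawn, one with the methoxy oxygen and the other with a hydrogen.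

Two bonds form. O6-C4 joins the ketone oxygen to the carbon with the methoxy group, and C2-C7 joins the ketene carbon to the alkyne carbon with the hydrogen. Along the chain, O6-C5 drops to a single bond, C5-C9 rises to a double bond and C9-C2 drops to a single bond. The triple bond C4-C7 drops to a double bond. No atom is lost.

The product has a new six-membered ring with O6 as its one ring oxygen. C2 is now the ring's carbonyl carbon and bears O8, C4 bears the methoxy group, C5 bears the fluorinated phenyl ring, and C7 and C9 each bear a hydrogen.

Barriers from the separated molecules, in electronic energy, in the gas phase, on geometries optimised at B3LYP-D3(BJ)/def2-SVP. From M06-2X/def2-TZVP to ωB97M-V/def2-TZVP this step's barrier goes from 8.9 kcal/mol to 8.9 kcal/mol: by 0.0 kcal/mol. The class's own record, 127 steps computed alike: a median move of -1.0 kcal/mol, eight of ten from -1.6 kcal/mol to -0.3 kcal/mol: this step lies over the upper end of that span. In eight of ten or more of these steps the class's median, added to the barrier at M06-2X/def2-TZVP, gave the barrier at ωB97M-V/def2-TZVP to within 0.7 kcal/mol: on a next step of the class computed alike allow for that much. For this step the sum is 7.9 kcal/mol and the barrier at ωB97M-V/def2-TZVP 8.9 kcal/mol: 1.0 kcal/mol apart, outside the allowance; with nothing added the two barriers lie 0.0 kcal/mol apart; this step is one of the 127 steps counted.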